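Notes to self on `C1CC12[CH2:8][N:5]1[CH2:4][C@H:1]21>>C1CC12[CH2:8][C@@H:1]2[N:5]=[CH2:4]`. The forecaster thought at once of small rings on seeing the structures. It reasoned that the reactant should hold a lot of energy in its two fused nitrogen rings, and it expected the opening of both to help the step.

What the drawings say, before any reasoning. The reactant `C1CC12[CH2:8][N:5]1[CH2:4][C@H:1]21` has a three-membered ring of C1, C4 and N5 and a four-membered ring of C1, N5, C8 and the spiro carbon. The two rings share the bond between C1 and N5. The spiro carbon also belongs to a cyclopropane that takes no part in the change. The product `C1CC12[CH2:8][C@@H:1]2[N:5]=[CH2:4]` keeps that cyclopropane and has a second three-membered carbon ring made of C1, C8 and the spiro carbon, with the nitrogen now outside the rings. Going from one drawing to the other, C1-C8 forms. C4-C1 breaks. N5-C8 breaks. C4-N5 rises to a double bond. The four reacting atoms C1, C4, N5 and C8 make up the ring of the transition state.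

Now the rest of the forecast. The forecaster reasoned that three bond changes would have to occur in a single transition state. It pictured C8 as only partly bound to both N5 and C1 there. It thought that the neighbouring cyclopropane would give no conjugative help, so it expected a barrier that the opening of the two rings could only trim. On geometry, the forecaster argued that C1 and C8 should already sit close to each other across the four-membered ring, so that the forming bond would need no great shortening. It guessed that the nitrogen bond to C8 would be stretched to a length just beyond the one guessed for the forming bond. The forecaster judged that all three bonds would be about equally advanced, so it expected a central transition state.

Geometry of the calculation comes next. For reference, the reactant has N5-C8 at 1.52 Å in the reactant as the data set optimised it and C4-C1 at 1.48 Å. The saddle point shows 1.74 Å for C1-C8 and 1.52 Å for C4-C1 and 2.22 Å for N5-C8 at the transition state. The new ring bond of the product is C1-C8 at 1.54 Å in the product as the data set optimised it.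

A note on definitions for what comes now: the bond orders are of Wiberg's kind, in the IAO basis and the charges are IAO charges, at B3LYP-D3(BJ)/def2-SVP on the data set's geometries. On how far each bond has come: C1-C8 has made 62% of its change in bond order at the transition state, and N5-C8 has made 75% of its change in bond order. For the third bond, C4-C1 has made 15% of its change in bond order. The bonds are thus less evenly advanced than the forecaster guessed, with C4-C1 well behind the others. The average is worth writing down as well: the three forming and breaking bonds have made 51% of their change in bond order on average. The bond that becomes the imine shows a C4-N5 bond order of 1.20. For the charge on nitrogen the calculation gives N5 with a charge of -0.31 e in the reactant as the data set optimised it, and then N5 with a charge of -0.47 e at the transition state.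

Energies need their convention: barriers are counted from the reactant as the data set optimised it; unless something else is named they are given in electronic energy, in the gas phase, at B97-D3/def2-mSVP. The energies at B97-D3/def2-mSVP are those of the data set of Grambow, Pattanaik and Green; the set checked that the motion of the imaginary mode fits the bonds that change and reports no path followed down from the saddle point; bond orders, charges and any energy named at B3LYP-D3(BJ)/def2-SVP are ours, on the data set's geometries. For the forward step the calculation gives a barrier of 66.9 kcal/mol in electronic energy at B97-D3/def2-mSVP in the gas phase (above the reactant as the data set optimised it). Between the two sides it gives a reaction energy of -11.0 kcal/mol in electronic energy at B97-D3/def2-mSVP in the gas phase (between the two sides as the data set optimised them). The way back has a reverse barrier of 77.9 kcal/mol in electronic energy at B97-D3/def2-mSVP in the gas phase (above the product as the data set optimised it).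

Verdicts, item by item. On the height: the blind forecast of 38.0 kcal/mol for the barrier in electronic energy at B97-D3/def2-mSVP in the gas phase (above the reactant as the data set optimised it) came out 28.9 kcal/mol too low. On the forming bond: the blind forecast of 1.95 Å for C1-C8 at the transition state came out 0.21 Å too long. On the breaking bond at nitrogen: the forecast of 2.05 Å for N5-C8 came out 0.17 Å too short. On the look of the saddle point: the blind forecast that the transition state would be central holds: the saddle point is central.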